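`[BH3-:9][NH3+:3].N#CC[N:8]=[CH2:5]>>[BH2:9][NH2:3].N#CC[NH:8][CH3:5]`

`[BH3-:9][NH3+:3].FC(F)(F)c1cccc([N:8]=[CH2:5])c1>>[BH2:9][NH2:3].FC(F)(F)c1cccc([NH:8][CH3:5])c1`

One class holds both reactions shown: taken from left to right as drawn, either one is a transfer of two hydrogens from an amine borane to an imine.

The single change between the two structures is the group on N8: a cyanomethyl group in the cyanomethyl member, a 3-(trifluoromethyl)phenyl group in the 3-(trifluoromethyl)phenyl member. On the left-hand side of each reaction stand the amine borane, with formal charges on B9 and N3, and the imine. On the right-hand side stand an uncharged boron-nitrogen molecule and an amine that bears the varied group on N8. The right-hand side has two bonds that the left-hand side has not: H3-N8 and H9-C5. Two bonds are gone: H3-N3 and B9-H9. C5-N8 drops to a single bond. On each side the varied group is bonded directly to N8, an atom whose bonds change, and its point of attachment stands two bonds from C5. That point of attachment is a methylene carbon in the cyanomethyl member and a ring carbon in the 3-(trifluoromethyl)phenyl member. The cyano group lies further off on that methylene carbon, and the trifluoromethyl group lies further off on the ring, meta to N8.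

A difference of 1.0 kcal/mol or less is too close to call; above that, the lower reaction energy is the more negative or less positive one; the reaction energies compared come from the single level B3LYP-D3(BJ)/def2-SVP, for the gas phase; the four numbers rest on the structures optimised at B3LYP-D3(BJ)/def2-SVP, on which the harmonic frequencies are computed at the same level; one definition serves both members: right-hand side less left-hand side, taken between the separate, relaxed molecules of the two sides; free energy is meant at 298.15 K, with each molecule as an ideal gas at 1 atm.

For the reaction energy in electronic energy the calculation returns -35.3 kcal/mol for the cyanomethyl member and -36.9 kcal/mol for the 3-(trifluoromethyl)phenyl member, so that the 3-(trifluoromethyl)phenyl member lies 1.6 kcal/mol lower.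

In free energy, -33.5 kcal/mol is computed as the reaction energy of the cyanomethyl member, -35.4 kcal/mol as that of the 3-(trifluoromethyl)phenyl member: a difference of 1.9 kcal/mol, and the 3-(trifluoromethyl)phenyl member lies lower.

The difference, the 3-(trifluoromethyl)phenyl member's reaction energy less the cyanomethyl member's, is itself a reaction energy: that of a formal exchange, the 3-(trifluoromethyl)phenyl member's reaction run forwards and the cyanomethyl member's run backwards.

The shifts from electronic energy to free energy are +1.8 kcal/mol (the cyanomethyl member) and +1.5 kcal/mol (the 3-(trifluoromethyl)phenyl member); the difference was -1.6 kcal/mol and becomes -1.9 kcal/mol: a change of 0.3 kcal/mol.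

For 152 counted pairs from 126 reactions of the class, this change of the kind of energy shifts a reaction energy by 2.0 kcal/mol and the difference within a pair by 0.4 kcal/mol, median sizes; in eight pairs out of ten the difference changes by at most 0.8 kcal/mol; ranking is possible in electronic energy for 96 pairs: in free energy the ranking comes out the same in 84, opposite in none, too close to call in 12; the pairs counted for the class include this pair.

For a pair of the class that was not counted, the difference in free energy can be put equal to the one in electronic energy, a rule that is off by 0.8 kcal/mol or less eight times out of ten; of the 96 ranked pairs the ranking survives in 84; one reaction energy alone shifts by 2.0 kcal/mol in the median, at least double the 0.4 kcal/mol of a difference; the accuracy of the harmonic treatment is not what these counts test.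

For this pair the rule is off by 0.3 kcal/mol, a miss within the 0.8 kcal/mol that covers eight pairs in ten; and the 3-(trifluoromethyl)phenyl member keeps the lower reaction energy from electronic energy to free energy.

How often such an estimate holds was counted on some computed cases of the class; for further cases it may hold less often.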